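In `FC(F)(F)O[C:3]1=[C:7](C(F)(F)F)[C@H:5]2CC[C@@H:9]1[C:8]2=[O:4]>>[O+:4]#[C-:8].FC(F)(F)O[C:3]1=[CH:9]CC[CH:5]=[C:7]1C(F)(F)F` the bonds that have to go are C9-C8 and C5-C8, and no link between two unjoined atoms has to be made. The starting material is a ketone whose carbonyl carbon, C8, carries O4 and has C5 and C9 as its two carbon neighbours. C5 and C9 each bear one hydrogen, and a chain of two methylene groups joins them as well. C3 is attached to C9, C7 is attached to C5, and C3 and C7 are joined by a double bond. C3 carries a trifluoromethoxy group through its oxygen, and C7 carries a trifluoromethyl group. C8 bears no group apart from O4. When C9-C8 and C5-C8 are gone, C8 and O4 leave as carbon monoxide, drawn with a triple bond between a negatively charged carbon and a positively charged oxygen. The other product is a ring of six carbons with two double bonds. C9-C3 rises to a double bond, C7-C5 rises to a double bond, and C3-C7, the bond that now links these two, drops to a single bond.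

This reaction's class has a card (the numbers of one class's reactions, counted together), which rests on 33 reactions of our own computing; each is, as drawn, a cheletropic loss of carbon monoxide from a cyclic ketone to a diene; without exception they start from a 7-norbornenone with groups on both carbons of the double bond; they have 15 to 19 non-hydrogen atoms in all. All energies here are electronic, at ωB97M-V/def2-TZVP//B3LYP-D3(BJ)/def2-SVP in the gas phase, and a barrier is measured from the minimum at the reactant end of the path. On the card the middle eight tenths of the barriers run from 35.6 kcal/mol to 39.3 kcal/mol, around a median of 38.1 kcal/mol. Estimating each member by the median of all the others gives a mean absolute error of 1.2 kcal/mol, and 82% of the members come out within two kcal/mol. Without this reaction in the count the card's median, its estimate, is 38.1 kcal/mol. This reaction's barrier from the calculation itself is 35.6 kcal/mol. The range of eight in ten of the card's barriers has this one at its lower edge, within 0.1 kcal/mol of that end. The estimate stands 2.5 kcal/mol too high, which is larger than the 1.2 kcal/mol that the card errs by on the mean. The two breaking bonds go by length on the card: the shorter of each reaction with the shorter ones, the longer with the longer; at the saddle point, in eight of ten of the card's reactions the shorter breaking bond (C5-C8 here) measures between 1.96 Å and 2.10 Å; the card's estimate is 2.05 Å, the calculated length 2.05 Å; in eight of ten of the card's reactions the longer breaking bond (C9-C8 here) measures between 2.11 Å and 2.27 Å; the card's estimate is 2.16 Å, the calculated length 2.15 Å.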